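`c1ccc([CH:2]=[N+:6]=[N-:9])cc1.COC(=O)[C:1]#[C:3]C(F)(F)F`

The bonds change within a ring of five atoms: C2, N6 and N9 come from `c1ccc([CH:2]=[N+:6]=[N-:9])cc1`, and C1 and C3 come from `COC(=O)[C:1]#[C:3]C(F)(F)F`. C2 carries the phenyl group, C1 the ester group and C3 the trifluoromethyl group. Two new bonds close the ring: C2-C3 forms and N9-C1 forms. Inside it, C2-N6 drops to a single bond and the triple bond C3-C1 drops to a double bond. What leaves the saddle point is `COC(=O)C1=C(C(F)(F)F)[C@H](c2ccccc2)N=N1`.

How high is the barrier of this one saddle point, and how many numbers can carry that name? A convention comes before any value: energies are given in electronic energy at ωB97M-V/def2-TZVP//B3LYP-D3(BJ)/def2-SVP in the gas phase, unless something else is named, and a barrier is counted from the separated molecules. On that footing the cycloaddition has a barrier in electronic energy above the separated molecules at ωB97M-V/def2-TZVP//B3LYP-D3(BJ)/def2-SVP in the gas phase that comes to 5.3 kcal/mol.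

What does the zero-point energy do to the climb? The answer from the frequencies is that going from electronic energy to electronic energy with zero-point energy at B3LYP-D3(BJ)/def2-SVP in the gas phase moves the barrier, counted from the separated molecules, by 0.8 kcal/mol, which counts as about the same. At the reference level this kind of energy appears as a barrier in electronic energy with zero-point energy above the separated molecules at ωB97M-V/def2-TZVP//B3LYP-D3(BJ)/def2-SVP in the gas phase that comes to 6.1 kcal/mol.

And the enthalpy? With the thermal terms included, the same saddle point shows a barrier in enthalpy above the separated molecules at ωB97M-V/def2-TZVP//B3LYP-D3(BJ)/def2-SVP in the gas phase that comes to 5.8 kcal/mol.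

The free energy of activation is the difference in free energy between the saddle point and the chosen starting point, the quantity that enters the exponent of a rate expression. How does it stand beside the bare electronic value? In the harmonic treatment, going from electronic energy to free energy (harmonic, 1 atm) at B3LYP-D3(BJ)/def2-SVP in the gas phase raises the barrier, counted from the separated molecules, by 15.2 kcal/mol. The two molecules then face a barrier in free energy (harmonic, 1 atm) above the separated molecules at ωB97M-V/def2-TZVP//B3LYP-D3(BJ)/def2-SVP in the gas phase that comes to 20.5 kcal/mol.

What does the standard state change? For the other standard state the calculation yields a barrier in free energy (harmonic, 1 M) above the separated molecules at ωB97M-V/def2-TZVP//B3LYP-D3(BJ)/def2-SVP in the gas phase that comes to 18.6 kcal/mol.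

What do other levels of theory say about the same geometries? Side by side, with the saddle point and the minima on both sides kept as optimised at B3LYP-D3(BJ)/def2-SVP, the barrier in electronic energy above the separated molecules in the gas phase comes to 1.7 kcal/mol at B3LYP-D3(BJ)/def2-SVP, 4.9 kcal/mol at B3LYP-D3(BJ)/def2-TZVP, 3.9 kcal/mol at M06-2X/6-311+G(d,p), 1.3 kcal/mol at PBE0-D3(BJ)/def2-SVP and 5.3 kcal/mol at ωB97M-V/def2-TZVP. Against the level of the geometry, going from B3LYP-D3(BJ)/def2-SVP to B3LYP-D3(BJ)/def2-TZVP//B3LYP-D3(BJ)/def2-SVP, in electronic energy in the gas phase, raises the barrier, counted from the separated molecules, by 3.1 kcal/mol. In the same comparison, going from B3LYP-D3(BJ)/def2-SVP to M06-2X/6-311+G(d,p)//B3LYP-D3(BJ)/def2-SVP, in electronic energy in the gas phase, raises the barrier, counted from the separated molecules, by 2.1 kcal/mol. For the remaining functional, going from B3LYP-D3(BJ)/def2-SVP to PBE0-D3(BJ)/def2-SVP//B3LYP-D3(BJ)/def2-SVP, in electronic energy in the gas phase, moves the barrier, counted from the separated molecules, by 0.4 kcal/mol, which counts as about the same.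

One question on the free energy is still open: what becomes of it when the low modes are treated after Grimme? In that treatment, going from electronic energy to free energy (low modes after Grimme, 1 atm) at B3LYP-D3(BJ)/def2-SVP in the gas phase raises the barrier, counted from the separated molecules, by 15.9 kcal/mol. With the other standard state the result is a barrier in free energy (low modes after Grimme, 1 M) above the separated molecules at ωB97M-V/def2-TZVP//B3LYP-D3(BJ)/def2-SVP in the gas phase that comes to 19.3 kcal/mol. For the ring closure through C2-C3 and N9-C1 the computed value is a barrier in free energy (low modes after Grimme, 1 atm) above the separated molecules at ωB97M-V/def2-TZVP//B3LYP-D3(BJ)/def2-SVP in the gas phase that comes to 21.1 kcal/mol.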